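What does one bromine atom on the carbon end of a nitrile oxide do to its ring-forming addition across a nitrile? The reaction with bromine in place is drawn as `Br[C:4]#[N+:5][O-:2].FC(F)(F)Oc1ccc([C:6]#[N:9])cc1>>FC(F)(F)Oc1ccc(-[c:6]2[o:2][n:5][c:4](Br)[n:9]2)cc1`. In `[O-:2][N+:5]#[C:4]Br` the carbon C4 is triply bonded to N5, which carries the positive charge, and N5 is joined to O2, which carries the negative charge. In `[N:9]#[C:6]c1ccc(OC(F)(F)F)cc1` the carbon C6 is triply bonded to N9, and C6 hangs on a benzene ring with a trifluoromethoxy group at the para position. The hydrogen member starts from `[CH:4]#[N+:5][O-:2]`, with hydrogen on C4 in place of bromine, and from the same nitrile.

Two bonds form, C4-N9 and O2-C6, and the atoms C4, N5, O2, C6 and N9 close into a ring. The varied group sits directly on C4, an atom that gains a bond in this step. O2, the atom at the other end of the nitrile oxide, is two bonds away from C4.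

Does a group placed right on a bonding carbon move the barrier? Does it alter how far C4-N9 has come at the transition state, and does anything reach O2-C6 at the other end?

For the energies, the level is ωB97M-V/def2-TZVP//B3LYP-D3(BJ)/def2-SVP in the gas phase and the energies are given in electronic energy, unless something else is named; a barrier is counted from the separated molecules. In the calculation, going from the hydrogen member to the bromo member lowers the barrier in electronic energy above the separated molecules at ωB97M-V/def2-TZVP//B3LYP-D3(BJ)/def2-SVP in the gas phase by 3.5 kcal/mol, from 15.5 kcal/mol to 12.0 kcal/mol.

Now to the transition state of each member, where the reacting atoms form a ring of five atoms. To follow the progress of each bond, note that the bond orders are of Wiberg's kind, in the IAO basis, at B3LYP-D3(BJ)/def2-SVP. The question starts at C4-N9, the new bond on the carbon that carries the group. Then comes O2-C6, the new bond at the oxygen. The two members are about the same in the mean share of their change in bond order that the two forming bonds have made, the share of its change in bond order that C4-N9 has made and the share of its change in bond order that O2-C6 has made, all at the transition state. For the optimised structures, the transition state is early in both members.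

How evenly do the bonds change in each member? Here the synchronicity at the transition state of the hydrogen member, 0.75, is smaller than that at the transition state of the bromo member, 0.81.

And where does the step end? On the product side, the reaction energy in electronic energy between the separate, relaxed molecules of the two sides at ωB97M-V/def2-TZVP//B3LYP-D3(BJ)/def2-SVP in the gas phase for the hydrogen member, -60.8 kcal/mol, is higher than that for the bromo member, -67.2 kcal/mol.

Back at the barrier once more, the barrier in electronic energy above the separated molecules at B3LYP-D3(BJ)/def2-SVP in the gas phase for the hydrogen member, 11.8 kcal/mol, is higher than that for the bromo member, 8.5 kcal/mol.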